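`C/[N:9]=[N+:2](\C)[N-:4]c1c(F)c(F)c(F)c(F)c1F.FC(F)(F)[C:8]#[CH:1]>>C[N:9]1[N:2](C)[N:4](c2c(F)c(F)c(F)c(F)c2F)[CH:1]=[C:8]1C(F)(F)F`

`C/[N:9]=[N+:2](\C)[N-:4]c1c(F)c(F)c(F)c(F)c1F.C[C:8]#[CH:1]>>C[N:9]1[N:2](C)[N:4](c2c(F)c(F)c(F)c(F)c2F)[CH:1]=[C:8]1C`

Taken from left to right as drawn, the one reaction is a 1,3-dipolar cycloaddition of an azimine to an alkyne and so is the other.

One group separates the two reactions: the substituent on C8 of the alkyne is a trifluoromethyl group in the trifluoromethyl member and a methyl group in the methyl member. On the left-hand side of each stand two separate molecules. The azimine, common to both members, is an open chain of three nitrogen atoms, N9, N2 and N4: N9 bears a methyl group and is double-bonded to N2, N2 bears a methyl group and a formal positive charge, and N4 bears a formal negative charge and a pentafluorophenyl ring. The alkyne has a triple bond between C8 and C1, and C1 is the terminal carbon, carrying hydrogen. On the right-hand side stands a single neutral molecule with a five-membered ring of N9, N2, N4, C1 and C8. Two bonds are new there: N9-C8 forms at one end of the azimine chain and N4-C1 at the other. N9-N2 drops to a single bond, C8-C1 is a double bond on the right-hand side where the left-hand side has a triple bond, and the two formal charges are gone. In both members the changed group is bonded directly to C8, an atom whose bonds change: on the left-hand side it is the alkyne's substituent, and on the right-hand side it is the substituent of the ring carbon joined to N9 and C1.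

Reactants and products keep the structures optimised at B3LYP-D3(BJ)/def2-SVP, where their harmonic frequencies are computed as well; which member has the lower, that is the more negative, reaction energy is said only for differences above 1.0 kcal/mol; the four reaction energies are computed at B3LYP-D3(BJ)/def2-SVP for the gas phase; either member's reaction energy is a difference between the separate, relaxed molecules of the two sides: right-hand side less left-hand side; a molecule's zero-point-corrected energy takes in, beside the electronic energy, the energy that its harmonic vibrations keep at absolute zero. The trifluoromethyl member's reaction energy in electronic energy amounts to -60.0 kcal/mol, the methyl member's to -52.7 kcal/mol; the difference comes to 7.3 kcal/mol, and the lower value belongs to the trifluoromethyl member. Taken in the zero-point-corrected energy, the reaction energy is -56.5 kcal/mol in the trifluoromethyl member's case and -48.9 kcal/mol in the methyl member's: the trifluoromethyl member is lower in reaction energy by 7.6 kcal/mol. Run the methyl member's reaction forwards and the trifluoromethyl member's backwards, on paper: the energy of that exchange is the methyl member's reaction energy less the trifluoromethyl member's. Between electronic energy and the zero-point-corrected energy the shifts in reaction energy are +3.5 kcal/mol for the trifluoromethyl member, +3.8 kcal/mol for the methyl member: the difference goes from +7.3 kcal/mol to +7.6 kcal/mol, a change of 0.3 kcal/mol. Within the class (570 counted pairs from 377 reactions), 0.2 kcal/mol is the median size of a difference's change, 4.0 kcal/mol that of a reaction energy's shift; in eight pairs out of ten the change is 0.4 kcal/mol or less; ranking is possible in electronic energy for 447 pairs: in the zero-point-corrected energy the ranking comes out the same in 431, opposite in none, too close to call in 16; this pair is part of that count. For a pair of the class that was not counted, no correction is applied: the difference in electronic energy is taken over in the zero-point-corrected energy, and eight times out of ten that misses by 0.4 kcal/mol or less; in 431 of the 447 ranked pairs the lower member stays the same; for a single reaction energy the median shift is 4.0 kcal/mol, two times the difference's 0.2 kcal/mol or more; the 0.4 kcal/mol reflects how the differences scatter, not how accurate the harmonic treatment is. In this pair the difference changes by 0.3 kcal/mol, within the rule's 0.4 kcal/mol; the ranking is the same both times: the trifluoromethyl member lies lower in electronic energy and in the zero-point-corrected energy.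

How often such an estimate holds was counted on some computed cases of the class; for further cases it may hold less often.

On the same geometries the more reliable ωB97M-V/def2-TZVP gives electronic reaction energies of -57.3 kcal/mol for the trifluoromethyl member and -51.3 kcal/mol for the methyl member.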